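Which bonds have to be made and broken, and between which labelled atoms, in `O=[C:8]1[CH2:7]/[C:1](=C/c2ccoc2)[O:2]1>>O=[C:8]=[O:2].C(c1ccoc1)=[C:1]=[CH2:7]`? As drawn, from left to right, this step is a loss of carbon dioxide from a 4-alkylidene beta-lactone to an allene.

Two bonds break, C7-C8 and O2-C1, and no new pair of atoms is joined. C7-C1 rises to a double bond, and C8-O2 rises to a double bond.

What holds these atoms in the reactant? They form a four-membered ring. C8 is the ring's carbonyl carbon and bears an oxygen outside the ring. O2 is the ring oxygen, bonded to C8 and C1. C7 is a methylene carbon between C8 and C1.

What sits at C1 outside the ring? A double bond leads to a carbon with one hydrogen and a furan ring, joined through a furan carbon that is not bonded to the furan oxygen.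

What stands on the right? Carbon dioxide has C8 at its centre, bonded to O2 and the carbonyl oxygen. The allene has C1 at its centre, between C7 and the carbon bearing the furan ring.

All barriers rest on electronic energies from B3LYP-D3(BJ)/def2-SVP; each barrier stands above the reactant at its lowest located minimum; no structure was relaxed in a solvent model: each such model acts on the gas-phase geometries as they are. For this step the calculation gives a barrier of 47.2 kcal/mol in the gas phase and of 45.3 kcal/mol in a conductor-like polarizable continuum model of acetonitrile, a shift of -1.9 kcal/mol with the change of medium. Among the steps counted for the class, 60 in all, the same change of medium shifts the barrier by -2.1 kcal/mol in the median, and by -3.6 kcal/mol to -0.5 kcal/mol in eight of ten; this step, itself counted, lies within that span. Turning to a further step of this class, take 2.1 kcal/mol off the value in the gas phase, and the result estimates that step's barrier in the conductor-like model of acetonitrile, in most cases within 1.6 kcal/mol, the span's greatest distance from the median; that margin is on the change of medium alone; more than half of the median shift is margin here (1.6 kcal/mol of 2.1 kcal/mol): the direction carries to a further step, the size much less so. For the step at hand, 47.2 kcal/mol less 2.1 kcal/mol gives 45.1 kcal/mol; computed in the conductor-like model of acetonitrile, the barrier is 45.3 kcal/mol, a distance of 0.2 kcal/mol, inside the margin; without the 2.1 kcal/mol of the rule the gap is 1.9 kcal/mol.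

How often such an estimate holds was counted on some computed cases of the class; for further cases it may hold less often.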